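Question: for the ring opening `[H]/N=[c:6]1\[cH:7][cH:5][c:1]1=O>>N=[C:6]=[CH:7][CH:5]=[C:1]=O`, how high is the barrier at each level applied to it, and how does the number move when the level changes?

Answer. The bonds change within a ring of four atoms, C1, C5, C7 and C6, and these four reacting atoms make up the ring at the saddle point. In the reactant `[H]/N=[c:6]1\[cH:7][cH:5][c:1]1=O`, C1 carries the oxygen atom and C6 carries the imine nitrogen atom, while C5 and C7 each carry one hydrogen atom. The two substituted carbons are direct neighbours. In the product `N=[C:6]=[CH:7][CH:5]=[C:1]=O` they are no longer joined, so C1-C6 breaks. What remains is an open chain of four carbons running from C1 through C5 and C7 to C6, with the oxygen atom at one end and the nitrogen atom at the other. No new bond appears between any pair of atoms, and no atom leaves the molecule.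

The saddle point and the minima on both sides of it were optimised at B3LYP-D3(BJ)/def2-SVP in the gas phase. Every other level enters as a single point on those structures. What stays open is this: how high is the climb to the saddle point at each level, what does each level give for the reaction energy, and by how much does each change of level move the barrier?

A word on conventions comes before the energies: energies are given in electronic energy at B3LYP-D3(BJ)/def2-SVP in the gas phase, unless something else is named, and a barrier is counted from the minimum at the reactant end of the path.

The barriers come next, and keeping the structures of the saddle point and of the minima on both sides as B3LYP-D3(BJ)/def2-SVP gave them, the barrier in electronic energy above the minimum at the reactant end of the path in the gas phase is 32.7 kcal/mol at B3LYP-D3(BJ)/def2-SVP, 32.8 kcal/mol at B3LYP/def2-SVP and 35.0 kcal/mol at M06-2X/def2-TZVP.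

Now the reaction energies. For the level of the geometries, the calculation gives a 3.0 kcal/mol reaction energy in electronic energy between the minima at the two ends of the path at B3LYP-D3(BJ)/def2-SVP in the gas phase. The next level in the series yields a 2.6 kcal/mol reaction energy in electronic energy between the minima at the two ends of the path at B3LYP/def2-SVP//B3LYP-D3(BJ)/def2-SVP in the gas phase. The remaining one yields a 1.7 kcal/mol reaction energy in electronic energy between the minima at the two ends of the path at M06-2X/def2-TZVP//B3LYP-D3(BJ)/def2-SVP in the gas phase.

The shifts of the barrier against the level of the geometries are taken in the same order of levels. According to the calculation, in electronic energy in the gas phase, the change from B3LYP-D3(BJ)/def2-SVP to B3LYP/def2-SVP//B3LYP-D3(BJ)/def2-SVP moves the barrier, counted from the minimum at the reactant end of the path, by 0.1 kcal/mol, which counts as about the same. For the other change of level the calculation finds that, in electronic energy in the gas phase, the change from B3LYP-D3(BJ)/def2-SVP to M06-2X/def2-TZVP//B3LYP-D3(BJ)/def2-SVP raises the barrier, counted from the minimum at the reactant end of the path, by 2.3 kcal/mol.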